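Which bonds change in the step `C/[N:2]=[C:8](\c1cc(F)cc(F)c1)[O:5][C:7](C)=O>>C[N:2]([C:8](c1cc(F)cc(F)c1)=[O:5])[C:7](C)=O`, and what does the calculation give for its two sides?

On the left, N2 carries a methyl group and is joined by a double bond to C8. C8 also bears O5 and a phenyl ring with two fluorine atoms, each meta to the ring carbon bonded to C8. O5 links C8 to C7, the carbonyl carbon of an acetyl group. The reactant is an isoimide, neutral as drawn, with two carbon neighbours on O5 and two oxygen neighbours on C7.

As drawn, from left to right, this step is a Mumm rearrangement.

The product is an imide and an isomer of the reactant, also neutral as drawn. Its N2 has three carbon neighbours: the methyl carbon, C7 and C8. C7 is now the carbonyl carbon of an acetyl group on N2, and C8 is the carbonyl carbon of a difluorobenzoyl group on the same nitrogen, with O5 as its carbonyl oxygen.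

Two drawn bonds account for the change of connectivity. N2-C7 is the new bond on the product side, and O5-C7 is gone, as C7 passes from O5 to N2. In the same step, C8-O5 rises to a double bond and C8-N2 drops to a single bond. O5 ends with C8 as its one neighbour, and C7 ends with one oxygen neighbour, its carbonyl oxygen.

The energies are electronic, in the gas phase; each reaction energy is taken between the reactant and the product, each at its lowest located minimum; one set of geometries, optimised at B3LYP-D3(BJ)/def2-SVP, serves both levels.

For this step the calculation gives a reaction energy of -17.3 kcal/mol at B3LYP/def2-SVP and of -18.4 kcal/mol at B3LYP-D3(BJ)/def2-SVP; that is a shift of -1.1 kcal/mol.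

Within the class, over 147 counted steps, the median shift is -2.5 kcal/mol, with eight of ten between -3.3 kcal/mol and -1.1 kcal/mol; among those counted, this step lies at the upper end of that span.

For a further step of this class, take 2.5 kcal/mol off its reaction energy at B3LYP/def2-SVP to estimate the one at B3LYP-D3(BJ)/def2-SVP, usually to within 1.4 kcal/mol, as far as that span reaches from the median; that margin is on the change of level alone.

This step by the rule: -17.3 kcal/mol less 2.5 kcal/mol comes to -19.8 kcal/mol; the calculation at B3LYP-D3(BJ)/def2-SVP has -18.4 kcal/mol; the difference, 1.4 kcal/mol, is inside the margin.

How often such an estimate holds was counted on some computed cases of the class; for further cases it may hold less often.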